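`[c:3]1c(OC[CH:8]=[CH2:9])ccc(C[C@]2(c3c(cc(cc3)O)CC2)C#N)c1`

The bonds to read are C8-C3 and C9-C8 in `[c:3]1c(OC[CH:8]=[CH2:9])ccc(C[C@]2(c3c(cc(cc3)O)CC2)C#N)c1>>[C@H:8]1([CH2:9])COc2ccc(C[C@@]3(CCc4c3ccc(c4)O)C#N)c[c:3]12`. As drawn, the step is an attack of an aryl radical on an allyl group that makes a five-membered ring. C3 is the ring carbon with the open valence, and it stands next to the ring carbon that carries the ether oxygen. From that oxygen a methylene leads to C8, the inner carbon of the alkene, and C9 is its terminal carbon. C8-C3 is the new bond. C9-C8 drops to a single bond, which leaves the unpaired electron on C9, a methylene end outside the new ring. Nothing breaks as drawn. The benzylic methylene that ties this ring to the cyano-bearing carbon stands para to the ether oxygen, and neither it nor the cyano group nor the phenol ring is attached to C8 or C9. How close are C8 and C3 in the transition structure? And how much has the alkene bond stretched there? The calculation returns C8-C3 at 2.31 Å at the transition state, beside C9-C8 of length 1.34 Å in the transition state. For the alkene bond, the structures on either side show C9-C8 at 1.32 Å at the start of the path and C9-C8 measuring 1.48 Å at the path's product end. The finished ring has C8-C3 measuring 1.52 Å at the end of the path. How high is the climb, and where does the step finish? For the energies, numbers mean gas-phase free energy (low modes treated after Grimme, 298 K, 1 atm), measured from the path's first minimum. Both geometries and energies are those of OrbMol v2, a neural network potential. The step needs a 3.4 kcal/mol barrier. It comes out with a reaction energy that comes to -33.6 kcal/mol from one end of the path to the other. The path began from a single initial conformer. The potential approximates ωB97M-V in def2-TZVPD.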